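The groups at the reacting atoms can be read straight off the drawing: `COC(=O)c1ccc(/[CH:7]=[CH:9]/[CH2:4][SiH3:8])cc1>>COC(=O)c1ccc([C@H:7]([CH:9]=[CH2:4])[SiH3:8])cc1`. The step drawn here, read from left to right, is a 1,3-silyl shift of an allylsilane. The reactant is a benzene ring with two groups para to each other: a methyl ester and a three-carbon chain that ends in a silyl group. The chain is joined to the ring through C7, which carries one hydrogen and is doubly bonded to C9. C9 also carries one hydrogen and is singly bonded to C4, a methylene carbon. C4 holds the silyl group, and Si8 bears three hydrogens besides its bond to C4. The double bond between C7 and C9 is drawn with E geometry, so the ring on C7 and C4 on C9 stand on opposite sides of it. The ester group sits on the ring carbon para to C7, and neither the ring nor the ester takes part in any of the bonds that change. Four bonds do change. Si8-C4 breaks and Si8-C7 forms, so the silyl group passes from one end of the three-carbon unit to the other. C9-C7 drops to a single bond, and C4-C9 rises to a double bond. Every carbon keeps its hydrogens, and Si8 keeps its three. In the product, C7 bears four different groups: its hydrogen, the ring, the silyl group and a new vinyl group made up of C9 and C4, with C4 now a terminal methylene end. Geometries from B3LYP-D3(BJ)/def2-SVP; on them electronic energies in the gas phase, barriers from the reactant at its lowest located minimum. Between B3LYP-D3(BJ)/def2-SVP and B3LYP-D3(BJ)/def2-TZVP this step's barrier moves by -1.3 kcal/mol: from 47.2 kcal/mol to 45.9 kcal/mol. Of its class 34 steps are computed alike: for them that move has a median of -1.3 kcal/mol, and eight of ten lie between -1.6 kcal/mol and -1.1 kcal/mol: this step lies inside that span. For a next step of this class computed alike: add the class's median to the barrier at B3LYP-D3(BJ)/def2-SVP and allow for 0.3 kcal/mol: so near the sum came to the barrier at B3LYP-D3(BJ)/def2-TZVP in eight of ten or more of these steps. For this step the sum is 45.9 kcal/mol and the barrier at B3LYP-D3(BJ)/def2-TZVP 45.9 kcal/mol: 0.0 kcal/mol apart, within the allowance.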